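`[BH3-:6][NH3+:8].C[C:3](CCC#N)=[O:4]`

Note to self on this step, starting from the drawing. On one side sits ammonia borane: boron and nitrogen joined by a single bond, three hydrogens on each, a formal minus on boron and a formal plus on nitrogen. On the other side sits a ketone. Its carbonyl carbon C3 carries a methyl group and a chain of two methylene groups that ends in a cyano group, and O4 is the carbonyl oxygen. The reaction as drawn: `[BH3-:6][NH3+:8].C[C:3](CCC#N)=[O:4]>>[BH2:6][NH2:8].C[C@@H:3](CCC#N)[OH:4]`.

Now read the labels across the arrow. H6 is one of the three hydrogens on B6, and H8 is one of the three on N8. On the right, the former H6 stands on C3 and the former H8 stands on O4. So one hydrogen leaves each end of the boron-nitrogen unit, and each ends up on one end of the carbonyl group: the boron hydrogen on carbon, the nitrogen hydrogen on oxygen. The reaction as written has no intermediate in it.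

The two products are easy to check against that. B6 keeps two hydrogens, N8 keeps two hydrogens, and the formal charges are gone. B6-N8 is drawn as a single line on both sides. The other product is a secondary alcohol. O4 starts with no hydrogen on it and ends as a hydroxyl group. C3 starts with three neighbours and ends with four different ones: the methyl group, the chain, the former H6 and O4. It is drawn with a defined configuration. The methyl group and the cyano group take no part in the bond changes.

Energies are electronic, at B3LYP-D3(BJ)/def2-SVP; the barrier is counted from the complex of the two partners; each number in a solvent rests on single points at the gas-phase geometries and is set against the gas phase; 0.5 kcal/mol or less counts as about the same. In the calculation, the transfer of H8 and H6 onto the ketone has a barrier of 13.1 kcal/mol in the gas phase. In the conductor-like model acetonitrile raises the barrier by 4.3 kcal/mol and toluene raises it by 2.3 kcal/mol. In SMD acetonitrile raises the barrier by 5.8 kcal/mol and toluene raises it by 2.7 kcal/mol. Between the conductor-like model and SMD the barrier differs most for acetonitrile: by 1.5 kcal/mol, SMD's being the higher. By charge is meant the IAO charge. The named atoms are B6 and N8 of ammonia borane with H6 on boron and H8 on nitrogen, plus C3 and O4 of the carbonyl group; at them H8-N8 and B6-H6 break, H8-O4 and H6-C3 form, and C3-O4 drops to a single bond. Signs aside, the named atoms bear 0.15 e less charge at the transition state than at the reactant end of the path. In every 100 steps computed alike whose named atoms bear over 0.10 e less charge, signs aside, at the transition state, acetonitrile in the conductor-like model lowers the barrier in 31, raises it in 33 and leaves it about the same in 36: this step belongs to the 33 with the higher barrier; in SMD acetonitrile raises this step's barrier.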